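The forecaster could see the structures, the bonds that change, the level, the medium and the question asked. It could see no number of the calculation. I take the same seat and begin with the drawing.

Here is the reaction: `C=C[N:9]=[N+:6]=[N-:7].CC(=O)OCC[C:3]#[CH:5]>>C=C[n:9]1[n:6][n:7][c:3](CCOC(C)=O)[cH:5]1`.

As drawn, from left to right, this step is a 1,3-dipolar cycloaddition of an azide to an alkyne.

Partner A is `C=C[N:9]=[N+:6]=[N-:7]`, which bears N6, N7 and N9, and partner B is `[CH:5]#[C:3]CCOC(C)=O`, which bears C3 and C5.

I read partner A first. N9 carries the vinyl group, N7 is the terminal nitrogen, and N6 sits between them. Now partner B. C5 is the alkyne carbon with the hydrogen, and C3 carries the chain with the ester group. Two bonds form: N9-C5 and N7-C3. The product holds a ring of five atoms, three of them nitrogen and two of them carbon.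

Now I follow the forecaster's thinking, one guess at a time. The forecaster reasoned that nothing would strongly activate either partner. It thought the triple bond would be almost neutral electronically. It judged that the vinyl group would act only weakly on N9. The forecaster concluded that the frontier orbitals would be poorly matched. That poor match should leave the step an unaided thermal climb.

Next come the two lengths. The forecaster mistook N7 for the more nucleophilic end, which in an azide is the substituted nitrogen, here N9. It thought C3 would be the more electrophilic carbon. It reasoned that N7-C3 should therefore be the shorter of the two forming bonds. In keeping with its mistaken view of N7, it also judged the substituted nitrogen N9 to be the less reactive end. N9-C5 should then be a bit longer.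

Last comes the position of the transition state. The forecaster reasoned that a strongly exothermic step should reach its transition state early. The forming bonds would then be long, and both partners would keep a shape close to their own.

That ends the reasoning from the drawing. I open the calculation and take one item at a time.

The path runs in one stage.

I start with the geometry of the saddle point. The optimised structure has N9-C5 at 2.19 Å at the transition state.

The forecast of 2.30 Å for N9-C5 turned out 0.11 Å too long, which counts as a hit.

The second new bond stands as N7-C3 at 2.16 Å.

The forecast of 2.20 Å for N7-C3 turned out 0.04 Å too long, which counts as a hit.

For scale, the path finishes with N9-C5 at 1.37 Å at the product end of the path and N7-C3 at 1.37 Å.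

Distances are one measure, and I want a second one. The charges are IAO charges and the bond orders are of Wiberg's kind, in the IAO basis, at B3LYP-D3(BJ)/def2-SVP.

The saddle point carries N9-C5 with a bond order of 0.28 at the transition state and N7-C3 with a bond order of 0.30. Inside the partners I find N6-N7 with a bond order of 2.13 and C5-C3 with a bond order of 2.53.

On average the two forming bonds stand at 23% of their change in bond order.

At the transition state, N7-C3 and N9-C5 are about equally far along.

The computed structure has a synchronicity of 1.00 at the transition state.

The blind forecast that the transition state would be early holds: the transition state is early.

Now I turn to the energies, and I fix the terms once. Unless something else is named, barriers are counted from the separated molecules and given in electronic energy, in the gas phase, at ωB97M-V/def2-TZVP//B3LYP-D3(BJ)/def2-SVP.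

I split the climb into its parts, distortion and interaction. The 19.2 kcal/mol of electronic energy to distort partner A, the 9.1 kcal/mol of electronic energy to distort partner B and the electronic interaction energy of -14.1 kcal/mol between them add up to the barrier of 14.2 kcal/mol in electronic energy above the separated molecules at B3LYP-D3(BJ)/def2-SVP in the gas phase.

The electronic distortion energy of partner B at B3LYP-D3(BJ)/def2-SVP in the gas phase, 9.1 kcal/mol, is smaller than that of partner A, 19.2 kcal/mol.

For the whole step I take a reaction energy of -72.9 kcal/mol in electronic energy between the separate, relaxed molecules of the two sides at ωB97M-V/def2-TZVP//B3LYP-D3(BJ)/def2-SVP in the gas phase.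

One number remains, the climb itself. The calculation arrives at a barrier that comes to 20.6 kcal/mol in electronic energy above the separated molecules at ωB97M-V/def2-TZVP//B3LYP-D3(BJ)/def2-SVP in the gas phase.

The blind forecast of 24.0 kcal/mol for the barrier in electronic energy above the separated molecules at ωB97M-V/def2-TZVP//B3LYP-D3(BJ)/def2-SVP in the gas phase turned out 3.4 kcal/mol too high.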